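Notes to self on this one. Two bonds to account for in `c1coc([C@H:4]([CH:3]=[CH2:9])[S:6][C:5]#[N:8])n1>>c1coc(/[CH:4]=[CH:3]/[CH2:9][N:8]=[C:5]=[S:6])n1`: N8-C9 forms and S6-C4 breaks. As drawn, from left to right, this step is a [3,3]-sigmatropic rearrangement of an allylic cyanate or thiocyanate to an isocyanate or isothiocyanate. Reading the labels across, C5 carries S6 and N8 on both sides of the arrow, with a triple bond to N8 in the reactant and two double bonds in the product. Drawn that way, C5-S6 rises to a double bond and N8-C5 drops to a double bond. Along the three-carbon chain, C4-C3 rises to a double bond and C3-C9 drops to a single bond. The five-membered ring on C4 is drawn alike on both sides.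

The saddle point and the minima on both sides were optimised at B3LYP-D3(BJ)/def2-SVP. At the saddle point the reacting atoms form a ring of six atoms: C4, C3, C9, N8, C5 and S6. Every other level here is a single point on those geometries. Open points: how high is this saddle point at each level, and how far apart do those numbers stand? What does each level say about the product?

Ground rule for the numbers: unless something else is named, barriers are counted from the reactant at its lowest located minimum and given in electronic energy, in the gas phase, at B3LYP-D3(BJ)/def2-SVP. For the level of the geometries, the calculation gives a barrier that comes to 10.7 kcal/mol in electronic energy above the reactant at its lowest located minimum at B3LYP-D3(BJ)/def2-SVP in the gas phase. The first single point brings a barrier that comes to 19.6 kcal/mol in electronic energy above the reactant at its lowest located minimum at M06-2X/6-31G(d)//B3LYP-D3(BJ)/def2-SVP in the gas phase. The second single point comes out with a barrier that comes to 19.7 kcal/mol in electronic energy above the reactant at its lowest located minimum at ωB97X-D/def2-SVP//B3LYP-D3(BJ)/def2-SVP in the gas phase.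

Now the product end of the path. Starting again from the level of the geometries, the step has a reaction energy that comes to -18.7 kcal/mol in electronic energy between the reactant and the product, each at its lowest located minimum at B3LYP-D3(BJ)/def2-SVP in the gas phase. The first single point brings a reaction energy that comes to -13.7 kcal/mol in electronic energy between the reactant and the product, each at its lowest located minimum at M06-2X/6-31G(d)//B3LYP-D3(BJ)/def2-SVP in the gas phase. The second shows a reaction energy that comes to -18.4 kcal/mol in electronic energy between the reactant and the product, each at its lowest located minimum at ωB97X-D/def2-SVP//B3LYP-D3(BJ)/def2-SVP in the gas phase.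

Back to the saddle point: how large is the shift in the barrier at each single point? Taking the levels in the same order, with B3LYP-D3(BJ)/def2-SVP as the reference, M06-2X/6-31G(d)//B3LYP-D3(BJ)/def2-SVP gives a barrier, counted from the reactant at its lowest located minimum, that is 8.9 kcal/mol higher, in electronic energy in the gas phase. For the second single point, with B3LYP-D3(BJ)/def2-SVP as the reference, ωB97X-D/def2-SVP//B3LYP-D3(BJ)/def2-SVP gives a barrier, counted from the reactant at its lowest located minimum, that is 9.0 kcal/mol higher, in electronic energy in the gas phase.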